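`[Cl:9][C:7][Cl:4].CC(C)(C)[C:6]#[CH:3]`

Two chlorine atoms sit on C7. A tert-butyl group sits on C6, a hydrogen sits on C3, and C3 and C6 share the triple bond. The step as drawn is `[Cl:9][C:7][Cl:4].CC(C)(C)[C:6]#[CH:3]>>CC(C)(C)[C:6]1=[CH:3][C@@:7]1([Cl:9])[Cl:4]`.

As drawn, from left to right, this step is an addition of a singlet carbene to an alkyne (a cyclopropene forms).

What must change? C7-C3 and C7-C6 form, and C3-C6 drops to a double bond. The product carries a three-membered ring.

How high should the barrier be? The forecaster reasoned that lone pairs on the two chlorines would donate into the empty orbital of C7. It reasoned that this donation would leave the carbene stable and electrophilic. It thought the tert-butyl group would push electron density into the triple bond to help the carbene. The forecaster judged that an alkyne would hold its pi electrons more tightly than an alkene. The forecaster concluded that the barrier would stand clearly above the separated partners.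

How far downhill should the step run? The forecaster argued that two new sigma bonds for one lost pi bond would release much energy. It thought the ring would pay heavily for its tight angles. It reasoned that the chlorines on C7 would give back less stabilisation in the ring. The forecaster concluded that the step would stay strongly downhill with that gain cut back.

Now the calculation. Unless something else is named, an energy here is an electronic energy at ωB97M-V/def2-TZVP on geometries from B3LYP-D3(BJ)/def2-SVP in the gas phase, and a barrier is counted from the separated molecules.

What does the bare saddle point cost? The calculation gives a 2.2 kcal/mol barrier in electronic energy above the separated molecules at ωB97M-V/def2-TZVP//B3LYP-D3(BJ)/def2-SVP in the gas phase. The blind forecast of 6.5 kcal/mol for the barrier in electronic energy above the separated molecules at ωB97M-V/def2-TZVP//B3LYP-D3(BJ)/def2-SVP in the gas phase was 4.3 kcal/mol too high.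

What do the vibrations do to that figure? Zero-point energy brings a 2.8 kcal/mol barrier in electronic energy with zero-point energy above the separated molecules at ωB97M-V/def2-TZVP//B3LYP-D3(BJ)/def2-SVP in the gas phase. Enthalpy brings a 2.6 kcal/mol barrier in enthalpy above the separated molecules at ωB97M-V/def2-TZVP//B3LYP-D3(BJ)/def2-SVP in the gas phase.

And free energy? Here the step has a 13.2 kcal/mol barrier in free energy (harmonic, 1 atm) above the separated molecules at ωB97M-V/def2-TZVP//B3LYP-D3(BJ)/def2-SVP in the gas phase. Going from electronic energy to free energy (harmonic, 1 atm) at B3LYP-D3(BJ)/def2-SVP in the gas phase raises the barrier, counted from the separated molecules, by 11.0 kcal/mol.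

What of the soft vibrations? The treatment of low modes after Grimme gives each vibration an entropy between that of a harmonic oscillator and that of a free rotor, closer to the rotor the softer the vibration, while zero-point energy and enthalpy stay harmonic. With this treatment the step has a 14.2 kcal/mol barrier in free energy (low modes after Grimme, 1 atm) above the separated molecules at ωB97M-V/def2-TZVP//B3LYP-D3(BJ)/def2-SVP in the gas phase.

Which standard state is meant? The choice gives an 11.3 kcal/mol barrier in free energy (harmonic, 1 M) above the separated molecules at ωB97M-V/def2-TZVP//B3LYP-D3(BJ)/def2-SVP in the gas phase. For the low modes after Grimme it gives a 12.3 kcal/mol barrier in free energy (low modes after Grimme, 1 M) above the separated molecules at ωB97M-V/def2-TZVP//B3LYP-D3(BJ)/def2-SVP in the gas phase.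

Where does the step lead? The path ends with a reaction energy of -64.9 kcal/mol in electronic energy between the minima at the two ends of the path at ωB97M-V/def2-TZVP//B3LYP-D3(BJ)/def2-SVP in the gas phase. The geometry level shows a reaction energy of -69.1 kcal/mol in electronic energy between the minima at the two ends of the path at B3LYP-D3(BJ)/def2-SVP in the gas phase. The step has a reaction energy of -68.4 kcal/mol in electronic energy between the separate, relaxed molecules of the two sides at ωB97M-V/def2-TZVP//B3LYP-D3(BJ)/def2-SVP in the gas phase. The blind forecast of -37.0 kcal/mol for the reaction energy in electronic energy between the separate, relaxed molecules of the two sides at ωB97M-V/def2-TZVP//B3LYP-D3(BJ)/def2-SVP in the gas phase was 31.4 kcal/mol too high.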